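B: In `C1CCC(C1)C(=O)Nc1cc(c([c:1]c1N(C[CH:6]=[CH2:8])C(=O)C)F)C(=O)O>>Fc1c(cc(c2N(C[C@@H:6]([c:1]21)[CH2:8])C(=O)C)NC(=O)C1CCCC1)C(O)=O`, how high is the climb to the C6-C1 bond?

A: Start with the structures. C1 is the radical carbon of the aryl ring, flanked by the carbon bearing fluorine and the carbon bearing the acetylated nitrogen. That nitrogen also carries the allyl group, whose inner alkene carbon is C6 and whose terminal carbon is C8.

B: What sits on the alkene carbons, and what else is on the aryl ring?

A: C6 bears one hydrogen and C8 bears two. The carboxylic acid stands next to the fluorine-bearing carbon, and the cyclopentane amide stands next to the carbon bearing the acetylated nitrogen.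

B: Which bonds change?

A: One bond forms, C6-C1, and nothing drawn breaks. C8-C6 becomes a single bond, and the product carries its radical on C8. The new ring takes in the acetylated nitrogen and the allyl methylene. As drawn, the step is an attack of an aryl radical on an allyl group that makes a five-membered ring.

B: How long is the forming bond at the transition state, and what has happened to the alkene bond?

A: The computed alkene has C8-C6 measuring 1.32 Å at the start of the path. The new bond shows C6-C1 of length 2.30 Å at the saddle point, beside a C8-C6 distance of 1.35 Å at the transition state. The closed ring has C6-C1 of length 1.52 Å at the product end of the path and C8-C6 at 1.48 Å at the path's product end.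

B: And the energy?

A: For the energies, barriers count from the path's first minimum, in gas-phase electronic energy. A neural network potential named OrbMol v2 provided both energies and geometries. The closure has a barrier that comes to 2.9 kcal/mol. The barrier belongs to a single initial conformer.

B: Where does the step finish?

A: The calculation puts it at a -32.6 kcal/mol reaction energy from start to end of the path. The potential was fitted to ωB97M-V in def2-TZVPD.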